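The groups at the reacting atoms can be read directly from the drawing: `[CH2:4]=[O+:8][O-:9].COC(=O)[C:1](Br)=[CH2:7]>>COC(=O)[C@:1]1(Br)[O:9][O:8][CH2:4][CH2:7]1`. As drawn, from left to right, this step is a 1,3-dipolar cycloaddition of a carbonyl oxide to an alkene. The carbonyl oxide `[CH2:4]=[O+:8][O-:9]` is a chain of three heavy atoms. C4 carries two hydrogens and is double-bonded to O8, which bears the formal positive charge, while O9 at the other end of the chain bears the formal negative charge. The alkene `COC(=O)[C:1](Br)=[CH2:7]` has two unlike ends. C7 is a methylene end with two hydrogens, and C1 carries a bromine atom and a methoxycarbonyl group, whose carbonyl carbon is bonded directly to C1. The product `COC(=O)[C@:1]1(Br)[O:9][O:8][CH2:4][CH2:7]1` is a neutral ring of five atoms, three carbons and two adjacent oxygens, in the sequence C1, O9, O8, C4, C7. Two bonds are new on the product side: C4-C7 joins the two methylene carbons, and O9-C1 joins the terminal oxygen to the substituted alkene carbon. No bond is lost outright. What is gone is the double-bond character of two bonds: C4-O8 drops to a single bond, and C7-C1 drops to a single bond. Both formal charges are gone as well. C1 now bears four different groups, and the product is drawn with one configuration at that centre.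
Reaction energies are differences between the separate, relaxed molecules of the two sides; the energies are electronic, in the gas phase; the two levels differ in how the energy is computed, not in the structures: the geometries are those of B3LYP-D3(BJ)/def2-SVP. This step's reaction energy is -67.7 kcal/mol at B3LYP-D3(BJ)/def2-SVP and -70.0 kcal/mol at ωB97M-V/def2-TZVP: a shift of -2.3 kcal/mol. For this class (241 counted steps), the shift has a median of -4.2 kcal/mol, eight of ten from -5.1 kcal/mol to -3.0 kcal/mol; this step, one of those counted, lies over that span. For a further step of this class, its reaction energy at B3LYP-D3(BJ)/def2-SVP less 4.2 kcal/mol stands for the one at ωB97M-V/def2-TZVP, usually to within 1.2 kcal/mol, that span's farthest reach from its median; that margin is on the change of level alone. This step by the rule: -67.7 kcal/mol less 4.2 kcal/mol comes to -71.9 kcal/mol; at ωB97M-V/def2-TZVP the calculation gives -70.0 kcal/mol; the difference, 1.9 kcal/mol, is outside the margin.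

How often such an estimate holds was counted on some computed cases of the class; for further cases it may hold less often.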